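Question: which bonds change in the step `CCC(=O)[C@H:1]1[C:7](=O)[O:3][C:4]1=C(C)C>>CCC(=O)[CH:1]=[C:7]=O.CC(C)=[C:4]=[O:3]`, and what barrier does the calculation give it?

In the reactant `CCC(=O)[C@H:1]1[C:7](=O)[O:3][C:4]1=C(C)C`, C1 carries one hydrogen and a propanoyl group, attached through its ketone carbonyl carbon, and C1 is the one stereocentre as drawn. C4 carries an exocyclic double bond to a carbon that bears two methyl groups. C7 is a carbonyl carbon with its own doubly bonded oxygen, and O3 links C7 to C4. The step drawn here, read from left to right, is a [2+2] cycloreversion of a 4-alkylidene beta-lactone to two ketenes.

The reactant holds one ring of four members, three carbons and one oxygen. Going round it, C1 is bonded to C7, C7 to O3, O3 to C4, and C4 to C1. Two of these ring bonds, on opposite sides of the ring, are lost: C1-C4 breaks and C7-O3 breaks. C1-C7 rises to a double bond, and O3-C4 rises to a double bond. The ring is gone, and two molecules stand in its place, each with two adjacent double bonds on one central carbon. In `CCC(=O)[CH:1]=[C:7]=O`, C1 is now a ketene end carbon that bears the hydrogen and the propanoyl group, and C7 is the central carbon, double-bonded to C1 and to its oxygen. In `CC(C)=[C:4]=[O:3]`, C4 is the central carbon, double-bonded to O3 and to the carbon with the two methyl groups. The exocyclic double bond and the ketone carbonyl are drawn double on both sides of the reaction.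

On geometries from B3LYP-D3(BJ)/def2-SVP throughout: electronic energies in the gas phase, with barriers from the reactant at its lowest located minimum. 48.9 kcal/mol at B3LYP-D3(BJ)/def2-SVP, 53.2 kcal/mol at ωB97M-V/def2-TZVP: this step's barrier moves by +4.3 kcal/mol between the two. In its class, 55 steps computed alike, the same change comes to +2.0 kcal/mol in the median and to between +0.8 kcal/mol and +3.6 kcal/mol in eight of ten: this step lies over the upper end of that span. A next step of this class computed alike: its barrier at B3LYP-D3(BJ)/def2-SVP plus the class's median, give or take 1.6 kcal/mol, is what to expect at ωB97M-V/def2-TZVP: it held in eight of ten or more of these steps. This step's own sum, 50.9 kcal/mol, misses its barrier at ωB97M-V/def2-TZVP by 2.3 kcal/mol: more than the allowance; taken as it is, the barrier at B3LYP-D3(BJ)/def2-SVP misses that at ωB97M-V/def2-TZVP by 4.3 kcal/mol; this step is itself among the 55 steps counted.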